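`C1CC1[N:3]1C[CH2:6]1`

The bonds N3-H6 and C6-H6 are the two that change in `C1CC1[N:3]1C[CH2:6]1>>C1CC1[NH+:3]1C[CH-:6]1`. The class of this step gathers steps that start from one molecule, drawn from two public data sets and recomputed alike, in each of which, as here, a hydrogen-nitrogen bond forms and a carbon-hydrogen bond breaks. The class takes in which changing bonds share an atom and leaves out all else in a structure; in size the members go up to 9 non-hydrogen atoms.

What is the starting molecule? It is a three-membered ring of N3, C6 and one further carbon, a methylene group, and a second three-membered ring, of carbon alone, stands on N3 as a cyclopropyl group. N3 carries three bonds to carbon, two inside its ring and one to the cyclopropyl group, and it bears no hydrogen and no formal charge.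

What sits at the carbon end? C6 is a ring methylene carbon with two hydrogens, and H6 is one of them. Its two bonds to heavy atoms go to N3 and to the other carbon of the ring.

Where does H6 have to go? N3 and C6 are joined directly by a ring bond, so H6 passes between neighbours. C6-H6 breaks and N3-H6 forms in the same step.

What is new in the product? N3 now bears the former H6 and a formal positive charge, and C6 now bears one hydrogen and a formal negative charge.

Counted from the minimum at the reactant end of the path: electronic energies, gas phase, geometries from B3LYP-D3(BJ)/def2-SVP throughout. The barrier of this step: 69.0 kcal/mol at B3LYP/def2-SVP; 68.5 kcal/mol at B3LYP-D3(BJ)/def2-SVP; the move, -0.5 kcal/mol. That move has a median of -0.2 kcal/mol in its class (223 steps computed alike) and runs from -0.6 kcal/mol to +0.2 kcal/mol in eight of ten: this step lies inside that span. A small median move, -0.2 kcal/mol: the allowance is what to mind; for a next step of this class computed alike, add the class's median to its barrier at B3LYP/def2-SVP and allow 0.4 kcal/mol either way for the barrier at B3LYP-D3(BJ)/def2-SVP: in the class itself that held for eight of ten or more of the steps. With nothing added this step's barriers at B3LYP/def2-SVP and at B3LYP-D3(BJ)/def2-SVP lie 0.5 kcal/mol apart; the class's median added gives a sum of 68.8 kcal/mol, 0.3 kcal/mol away: within the allowance. This step belongs to the 223 steps counted.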